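Two bonds have to be made in `[CH:2]#[N+:1][S-:6].c1coc([C:5]2=[CH:7]CCC2)n1>>c1coc([C@:5]23CCC[C@H:7]2[CH:2]=[N:1][S:6]3)n1`: C2-C7 and S6-C5. We read the labels across the arrow. On the left, C2 carries one hydrogen and is bonded to N1, and N1 is bonded to S6, with the formal charges on N1 and S6. In the other molecule, C5 and C7 are the alkene carbons of a cyclopentene, and C5 also bears the oxazole ring. Nothing is drawn as breaking outright. C7-C5 drops to a single bond. C2-N1, drawn triple on the left, stands double on the right. The new ring holds C2, N1, S6, C5 and C7, five atoms, and it shares C5 and C7 with the carbocycle. As drawn, from left to right, this step is a 1,3-dipolar cycloaddition of a nitrile sulfide to an alkene.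

What does it cost to reach the saddle point between these two sides, and how does that number stand at each level we have? We optimise the saddle point and the minima on both sides at B3LYP-D3(BJ)/def2-SVP; every other level here is a single point on those geometries. What follows is electronic energy at B3LYP-D3(BJ)/def2-SVP in the gas phase wherever nothing else is named, with each barrier counted from the separated molecules. For this pair, the calculation gives a barrier of 2.3 kcal/mol in electronic energy above the separated molecules at B3LYP-D3(BJ)/def2-SVP in the gas phase. And what separates the starting pair from the product `C1=NS[C@@]2(c3ncco3)CCC[C@@H]12`? Here we have a -43.7 kcal/mol reaction energy in electronic energy between the separate, relaxed molecules of the two sides at B3LYP-D3(BJ)/def2-SVP in the gas phase.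

Now we keep the basis set and turn to B3LYP/def2-SVP. What stands on the board for the saddle point now? We write down a barrier of 10.9 kcal/mol in electronic energy above the separated molecules at B3LYP/def2-SVP//B3LYP-D3(BJ)/def2-SVP in the gas phase. Set against B3LYP-D3(BJ)/def2-SVP, B3LYP/def2-SVP//B3LYP-D3(BJ)/def2-SVP raises the barrier, counted from the separated molecules, by 8.7 kcal/mol, both in electronic energy in the gas phase. For the step as a whole, the entry is a -34.3 kcal/mol reaction energy in electronic energy between the separate, relaxed molecules of the two sides at B3LYP/def2-SVP//B3LYP-D3(BJ)/def2-SVP in the gas phase.

One level remains, PBE0-D3(BJ)/def2-TZVP, which brings its own functional and its own basis set. We ask the same two questions once more. For the saddle point we write a barrier of 4.4 kcal/mol in electronic energy above the separated molecules at PBE0-D3(BJ)/def2-TZVP//B3LYP-D3(BJ)/def2-SVP in the gas phase. Across the whole step the entry is a -50.8 kcal/mol reaction energy in electronic energy between the separate, relaxed molecules of the two sides at PBE0-D3(BJ)/def2-TZVP//B3LYP-D3(BJ)/def2-SVP in the gas phase. Last on the board goes the shift for this pair of levels: set against B3LYP-D3(BJ)/def2-SVP, PBE0-D3(BJ)/def2-TZVP//B3LYP-D3(BJ)/def2-SVP raises the barrier, counted from the separated molecules, by 2.1 kcal/mol, both in electronic energy in the gas phase.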